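`Fc1ccc([C:2]2=[C:7](C(F)(F)F)[C@H:5]3CC[C@@H:6]2[C:4]3=[O:3])cc1>>[O+:3]#[C-:4].Fc1ccc([C:2]2=[CH:6]CC[CH:5]=[C:7]2C(F)(F)F)cc1`

`FC(F)(F)[C:7]1=[C:2](Br)[C@@H:6]2CC[C@H:5]1[C:4]2=[O:3]>>[O+:3]#[C-:4].FC(F)(F)[C:7]1=[CH:5]CC[CH:6]=[C:2]1Br`

The two reactions shown share their class: either one, taken from left to right as drawn, is a cheletropic loss of carbon monoxide from a cyclic ketone to a diene.

The 4-fluorophenyl member and the bromo member share their skeleton and the bonds that change. The left-hand side of each is one molecule, a bicyclic ketone in which a one-carbon carbonyl bridge spans a six-membered ring. In that molecule the carbonyl carbon C4 carries O3 and is bonded to the ring atoms C5 and C6, and C7 carries a trifluoromethyl group. The right-hand side of each is two molecules: carbon monoxide, which consists of C4 and O3, and a cyclohexadiene, which keeps the six-membered ring. C6-C4 breaks and C5-C4 breaks. C6-C2 rises to a double bond, C7-C5 rises to a double bond, C2-C7 drops to a single bond, and C4-O3 rises to a triple bond. The right-hand side holds no bond between atoms that are unbonded on the left-hand side. The one group that is changed stands on C2: a 4-fluorophenyl group in the 4-fluorophenyl member, a bromo group in the bromo member. On the left-hand side, C2 is itself an atom whose bonds change; it has no bond to C4 and is next to C6, which has one. On the right-hand side, the group sits on an end of the C6-C2 double bond, and C2 is joined to C7 by a single bond.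

Lower means further towards the negative; at 1.0 kcal/mol or less apart, two reaction energies are too close to call; right-hand side less left-hand side, taken between the separate, relaxed molecules of the two sides: that is either member's reaction energy; neither the level nor the medium changes: each number is a reaction energy at B3LYP-D3(BJ)/def2-SVP in the gas phase; structures are not part of the comparison: reactants and products are those of B3LYP-D3(BJ)/def2-SVP, and so are the harmonic frequencies; the conditions behind a free energy are an ideal gas at 1 atm for each molecule, and 298.15 K; one molecule ends as two in both reactions: translation and rotation are gained at the cost of vibration, a gain of entropy that the free energy counts and the electronic energy does not.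

In electronic energy the reaction energy of the 4-fluorophenyl member is 12.9 kcal/mol and that of the bromo member 11.3 kcal/mol; the bromo member's reaction energy is the lower of the two, by 1.6 kcal/mol.

The 4-fluorophenyl member's reaction energy in free energy amounts to -2.3 kcal/mol, the bromo member's to -3.2 kcal/mol: too close to call, the difference being 0.9 kcal/mol.

Subtracting the 4-fluorophenyl member's reaction energy from the bromo member's gives the energy of a formal exchange: the bromo member's reaction forwards, the 4-fluorophenyl member's backwards.

The shifts from electronic energy to free energy are -15.2 kcal/mol (the 4-fluorophenyl member) and -14.5 kcal/mol (the bromo member); that takes the difference from -1.6 kcal/mol to -0.9 kcal/mol: a change of 0.7 kcal/mol.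

For this class the count runs over 320 pairs, which draw on 264 reactions: the median shift of a reaction energy is 14.8 kcal/mol in size, the median change of a difference 0.3 kcal/mol; eight in ten differences change by 0.7 kcal/mol or less; ranking is possible in electronic energy for 192 pairs: in free energy the ranking comes out the same in 163, opposite in none, too close to call in 29; the pairs counted for the class include this pair.

For a pair of the class that was not counted, estimate the difference in free energy by the one in electronic energy; eight times out of ten the two lie within 0.7 kcal/mol; the ranking is kept in 163 of 192 ranked pairs; single reaction energies are shifted at least twice as much, 14.8 kcal/mol against 0.3 kcal/mol in the median; what is measured is the change of the kind of energy, not the error of the harmonic treatment.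

In this pair the difference changes by 0.7 kcal/mol, within the rule's 0.7 kcal/mol; the bromo member lies lower in electronic energy, while in free energy no lower member can be named.

How often such an estimate holds was counted on some computed cases of the class; for further cases it may hold less often.

B3LYP-D3(BJ)/def2-SVP puts the electronic reaction energies too high: on the same geometries ωB97M-V/def2-TZVP gives +8.4 kcal/mol for the 4-fluorophenyl member and +7.2 kcal/mol for the bromo member.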